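Bonds to make and break, labels from `C[C:2]#[N+:7][CH2-:5].c1ccc(S[CH:1]=[CH2:9])cc1>>C[C:2]1=[N:7][CH2:5][CH2:9][C@H:1]1Sc1ccccc1`: C2-C1 and C5-C9 are the two new ones, and no atom pair loses its bond outright. The step drawn here, read from left to right, is a 1,3-dipolar cycloaddition of a nitrile ylide to an alkene. On the left, the nitrile ylide `C[C:2]#[N+:7][CH2-:5]` is a chain of three heavy atoms plus a methyl group. C2 carries the methyl group and is triple-bonded to N7, which has the formal plus charge. C5 is a methylene end, singly bonded to N7, with the formal minus charge. Its partner is phenyl vinyl sulfide, `c1ccc(S[CH:1]=[CH2:9])cc1`. C1 and C9 are the two alkene carbons: C1 holds one hydrogen and the sulfur, which carries the phenyl ring, and C9 is the terminal methylene. On the right stands one neutral molecule, `C[C:2]1=[N:7][CH2:5][CH2:9][C@H:1]1Sc1ccccc1`, a cyclic imine. The ring in it has five members. Going round: C2 double-bonded to N7, then single bonds N7 to C5, C5 to C9, C9 to C1, C1 to C2. C1-C9 drops to a single bond. New bond C2-C1 joins the methyl-bearing carbon to the sulfur-bearing carbon, and new bond C5-C9 joins two methylene carbons. C1 is a stereocentre in the product, drawn as one configuration. Reaction energies are differences between the separate, relaxed molecules of the two sides; the comparison is of electronic energies in the gas phase; both levels are run on one set of geometries, from B3LYP-D3(BJ)/def2-SVP. At M06-2X/def2-TZVP this step's reaction energy is -75.8 kcal/mol; at ωB97M-V/def2-TZVP it is -80.0 kcal/mol, a shift of -4.2 kcal/mol. Within the class, over 262 counted steps, the median shift is -3.8 kcal/mol, with eight of ten between -4.3 kcal/mol and -3.4 kcal/mol; this step, one of those counted, lies inside that span. For a further step of this class, the class's rule gives that step's reaction energy at ωB97M-V/def2-TZVP as the one at M06-2X/def2-TZVP less 3.8 kcal/mol, with a margin of 0.5 kcal/mol, that span's farthest reach from its median; what the margin covers is the shift's spread among the counted steps, not the error of either level. Worked on this step, -75.8 kcal/mol less 3.8 kcal/mol makes -79.6 kcal/mol; the value computed at ωB97M-V/def2-TZVP is -80.0 kcal/mol; the difference, 0.4 kcal/mol, is inside the margin.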